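Let me set out what the forecaster could see and what it could not. It had the two structures, the two bonds that change, the level and the medium. It had no number from the calculation. I start from the same place.

The reactant is `c1[nH]c[cH:3]c1[NH2:1]`. A five-membered ring carries an amino group. N1 is the nitrogen of that group. C3 is the ring carbon next to the carbon that bears it, and H3 sits on C3. The product is `C1=[C:3]=C([NH3+:1])[CH-]N1`. H3 has moved. C3-H3 breaks. N1-H3 forms. As drawn, the nitrogen now carries a positive formal charge, a ring carbon carries a negative one, and C3 stands between two double bonds.

Now the forecast. The forecaster reasoned that H3 travels between two atoms kept apart by a single carbon. It pictured a four-centred arrangement of C3, that carbon, N1 and H3. To the forecaster such a shift should be costly, because the two ends could not both point orbitals at the hydrogen well. It thought the ring bond to H3 would be strong and hard to cleave. The forecaster judged the product to be poor in energy as well, with charges separated and the stabilisation of the ring gone. It expected nothing in the structure to make up for that. From there the forecaster inferred a very high barrier. It also inferred that the transition state should look like the product, with the bond from C3 to H3 stretched and the bond from N1 to H3 close to its final length.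

I turn to the calculation, geometry first. At the start I find C3-H3 measuring 1.09 Å at the reactant end of the path. The saddle point has C3-H3 measuring 1.68 Å at the transition state. On this breaking bond, the forecast of 1.45 Å for C3-H3 is 0.23 Å shorter than the calculated value. Next the forming bond. The optimised saddle point shows N1-H3 measuring 1.21 Å. The forecast of 1.30 Å for N1-H3 is 0.09 Å longer than the calculated value and counts as a hit. At the end of the shift stands N1-H3 measuring 1.05 Å at the product end of the path.

Is this a true saddle point? The frequencies give a single imaginary frequency of 1206i cm-1.

How high is it? One convention before any energy: what follows is electronic energy at ωB97M-V/def2-TZVP on geometries from B3LYP-D3(BJ)/def2-SVP in the gas phase wherever nothing else is named, with each barrier counted from the minimum at the reactant end of the path. The climb comes out as an 81.5 kcal/mol barrier in electronic energy above the minimum at the reactant end of the path at ωB97M-V/def2-TZVP//B3LYP-D3(BJ)/def2-SVP in the gas phase. Set against that number, the blind forecast of 75.0 kcal/mol for the barrier in electronic energy above the minimum at the reactant end of the path at ωB97M-V/def2-TZVP//B3LYP-D3(BJ)/def2-SVP in the gas phase lies 6.5 kcal/mol under the calculated value. The step also has a reaction energy in electronic energy between the minima at the two ends of the path at ωB97M-V/def2-TZVP//B3LYP-D3(BJ)/def2-SVP in the gas phase that comes to 75.5 kcal/mol.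

How far have the bonds come at the top? A word on terms: by bond order is meant the Wiberg bond order in the IAO basis, by charge the IAO charge, at B3LYP-D3(BJ)/def2-SVP. The calculation finds that C3-H3 has made 70% of its change in bond order at the transition state. For the other bond, N1-H3 has made 68% of its change in bond order. C3-H3 and N1-H3 are about equally far along at the transition state. That leaves the place of the saddle point on the path, and the blind forecast that the transition state would be late holds: this is a late transition state.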